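`[CH:2]#[N+:1][NH-:7].COC(=O)C[C:9]#[CH:3]`

We have two new bonds to make on this board, C2-C3 and N7-C9, and as drawn no bond has to break. Let us write the whole thing out, labels and all: `[CH:2]#[N+:1][NH-:7].COC(=O)C[C:9]#[CH:3]>>COC(=O)C[c:9]1[nH:7][n:1][cH:2][cH:3]1`.

We read the left side slowly. In the partner without the ester group, C2 carries one hydrogen and is joined to N1 by a triple bond. N1 carries the positive formal charge. N1 is joined by a single bond to N7, and N7 carries one hydrogen and the negative formal charge. That gives us a chain of three heavy atoms, with C2 and N7 at its ends and N1 in the middle.

In the other partner, C3 and C9 are joined by a triple bond. C3 is the terminal carbon with its hydrogen, and C9 bears the methylene group that leads on to the methyl ester.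

On the right side, five atoms stand in one ring, and we can walk around it in the order C9, N7, N1, C2, C3 and back to C9. The hydrogens on N7, C2 and C3 stay where they are, and the methylene group stays on C9. The ring closes at exactly the two places we named at the start. As drawn, from left to right, this step is a 1,3-dipolar cycloaddition of a nitrile imine to an alkyne.

We need one convention for the numbers on this board: the setting, unless another is named: electronic energy, B3LYP-D3(BJ)/def2-SVP, the gas phase, with a barrier measured from the complex of the two partners. Likewise, bond orders are Wiberg bond orders in the IAO basis.

Now we watch two pairs of atoms along the path, C2 with C3 and N7 with C9. Take those pairs here: at 3% of the stretch of the path in which the bonds change, the electronic energy at B3LYP-D3(BJ)/def2-SVP in the gas phase is 8.2 kcal/mol above the complex of the two partners, with C2-C3 at 2.60 Å (bond order 0.09), N7-C9 at 2.57 Å (0.08).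

Where does the transition state lie? The transition state is reached at 22% of the stretch of the path in which the bonds change.

How far have the two forming bonds come there? At the transition state the two forming bonds stand, on average, at 17% of their change in bond order; under 40% counts as early and over 60% as late, so it is early; the per cent of the stretch measures something else, the place on the way.

How high is the barrier at that point? The calculation gives an 11.8 kcal/mol barrier above the complex of the two partners, in electronic energy at B3LYP-D3(BJ)/def2-SVP in the gas phase. Beside it stands a 13.0 kcal/mol barrier above the complex of the two partners, in electronic energy at ωB97M-V/def2-TZVP//B3LYP-D3(BJ)/def2-SVP in the gas phase.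

Along the path the bonds change in one stage.

We go back to the same pairs once more, C2 with C3 and N7 with C9: at 73% of the stretch of the path in which the bonds change, the electronic energy at B3LYP-D3(BJ)/def2-SVP in the gas phase is 50.5 kcal/mol below the complex of the two partners, with C2-C3 at 1.68 Å (bond order 1.01), N7-C9 at 1.78 Å (0.89).

At 73% of that stretch the path is not yet at its end: the energy there lies 54.7 kcal/mol above the minimum at the product end of the path. The step comes with a reaction energy of -105.2 kcal/mol between the minima at the two ends of the path, in electronic energy at B3LYP-D3(BJ)/def2-SVP in the gas phase.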